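`Brc1ccc(-[c:11]2[n:7][n:10][cH:6][n:3][n:4]2)cc1.CO[C:2]#[CH:5]`

Two bonds have to be made, C11-C2 and C6-C5, and none has to be broken outright, in the reaction `Brc1ccc(-[c:11]2[n:7][n:10][cH:6][n:3][n:4]2)cc1.CO[C:2]#[CH:5]>>CO[C:2]1=[CH:5][C@H:6]2[N:10]=[N:7][C@:11]1(c1ccc(Br)cc1)[N:4]=[N:3]2`. As drawn, from left to right, this step is a Diels-Alder reaction of an azine with an alkyne. The azine is a six-membered ring in which C11 and C6 stand opposite each other, linked on one side through N7 and N10 and on the other through N4 and N3. C11 carries a para-bromophenyl group and C6 carries a hydrogen. The alkyne has a triple bond between C2 and C5, with a methoxy group on C2 and a hydrogen on C5. As drawn, the methoxy-bearing C2 joins the aryl-bearing C11, and the hydrogen-bearing C5 joins C6. C2-C5 drops from a triple to a double bond. In the azine ring, C11-N4, C11-N7, N3-C6 and N10-C6 each drop to a single bond, while N4-N3 and N7-N10 each rise to a double bond. The product has three six-membered rings that share C6 and C11 as bridgeheads. C11 now bears the para-bromophenyl group, N4, N7 and C2, and C6 bears its hydrogen, N3, N10 and C5. Measured from the separated molecules, the two barriers share one level, B3LYP-D3(BJ)/def2-SVP in the gas phase, which also gave geometries and harmonic frequencies; in this class two molecules meet at the saddle point. No vibration is ever at rest; what all of them keep at absolute zero is the zero-point energy, and its change enters the barrier. In electronic energy the barrier is 13.0 kcal/mol, with zero-point energy 13.6 kcal/mol: this step's correction comes to +0.6 kcal/mol. +1.1 kcal/mol is the median correction over 182 of the class's steps, and +0.8 kcal/mol to +1.5 kcal/mol holds four in five of them; the step told here lies under that range. For a further step of the class: its electronic barrier plus 1.1 kcal/mol, margin 0.4 kcal/mol: enough in at least four of five counted steps. On this step the rule predicts 14.1 kcal/mol, the calculation finds 13.6 kcal/mol, 0.5 kcal/mol away, outside the margin.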